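Two molecules, four ways to join them. One molecule is `CO[c:8]1[cH:2][cH:1]o[cH:4]1`, the other is `C1CC1[CH:3]=[O:6]`. I read the ring molecule carefully. It has five ring atoms, one of them oxygen. C1 and C4 are both bonded to that oxygen. C8 carries the methoxy group and is bonded to C4. C2 is bonded to C8 and to C1. In the other molecule, C3 is double-bonded to O6, and C3 carries a cyclopropyl group and a hydrogen.

C3 and O6 have to attach to C1 and C4. Two bonds form, and there are two ways to pair the atoms. On the meta paths, C4-C3 forms and C1-O6 forms. On the para paths, C1-C3 forms and C4-O6 forms. Each pairing also goes by two names, exo and endo, with the same bonds changing. That makes four paths. The exo meta path ends at `COC1=C[C@H]2O[C@@H]1[C@H](C1CC1)O2`, the exo para path at `COC1=C[C@H]2O[C@@H]1O[C@@H]2C1CC1`, the endo para path at `COC1=C[C@H]2O[C@@H]1O[C@H]2C1CC1` and the endo meta path at `COC1=C[C@@H]2O[C@H](C3CC3)[C@H]1O2`.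

The remaining bond changes are shared. C8-C2 rises to a double bond. C4-C8 drops to a single bond. C2-C1 drops to a single bond. C3-O6 drops to a single bond. On every path the reacting atoms form a ring of six atoms at the transition state.

I write down what is open. How far has each new bond come at each transition state? Which new bond has come further? How high is each barrier? Does the split between meta and para show in the barriers? Does the split between exo and endo show there too?

I start with the bonds. Bond orders are Wiberg bond orders in the IAO basis, at B3LYP-D3(BJ)/def2-SVP. I will walk through the four transition states one at a time.

Exo meta is my starting point. C4-C3 has covered 65% of the way to its product bond order at the transition state of the exo meta path, and C1-O6 has covered 37% of the way to its product bond order. On average the two forming bonds stand at 51% of their change in bond order, with a synchronicity of 0.73 at the transition state of the exo meta path.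

Now exo para, where C3 meets C1 and O6 meets C4. C1-C3 has covered 64% of the way to its product bond order at the transition state of the exo para path, and C4-O6 has covered 41% of the way to its product bond order. On average the two forming bonds stand at 52% of their change in bond order, with a synchronicity of 0.78 at the transition state of the exo para path.

Next is endo para, with that same pairing of atoms. C1-C3 has covered 64% of the way to its product bond order at the transition state of the endo para path, and C4-O6 has covered 41% of the way to its product bond order. On average the two forming bonds stand at 52% of their change in bond order, with a synchronicity of 0.78 at the transition state of the endo para path.

Then comes endo meta, with C4-C3 and C1-O6 as the new bonds. C4-C3 has covered 64% of the way to its product bond order at the transition state of the endo meta path, and C1-O6 has covered 38% of the way to its product bond order. On average the two forming bonds stand at 51% of their change in bond order, with a synchronicity of 0.75 at the transition state of the endo meta path.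

The bonds are done, and I turn to energy. What follows is electronic energy at ωB97M-V/def2-TZVP on geometries from B3LYP-D3(BJ)/def2-SVP in the gas phase wherever nothing else is named, with each barrier counted from the separated molecules. How high does each transition state stand? In rising order of the barrier in electronic energy above the separated molecules at ωB97M-V/def2-TZVP//B3LYP-D3(BJ)/def2-SVP in the gas phase: the endo meta path, 22.5 kcal/mol, and the exo meta path, 22.7 kcal/mol, about the same; the endo para path, 27.8 kcal/mol, and the exo para path, 28.0 kcal/mol, about the same.

I put the two meta paths side by side. The barrier in electronic energy above the separated molecules at ωB97M-V/def2-TZVP//B3LYP-D3(BJ)/def2-SVP in the gas phase of the endo meta path and that of the exo meta path lie 0.2 kcal/mol apart, which counts as about the same. The endo meta path and the exo meta path lie too close to name a winner.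

Now I set each para path beside endo meta. The barrier in electronic energy above the separated molecules at ωB97M-V/def2-TZVP//B3LYP-D3(BJ)/def2-SVP in the gas phase of the endo meta path lies 5.3 kcal/mol below that of the endo para path. The barrier in electronic energy above the separated molecules at ωB97M-V/def2-TZVP//B3LYP-D3(BJ)/def2-SVP in the gas phase of the endo meta path lies 5.5 kcal/mol below that of the exo para path. The four paths show a range of 5.5 kcal/mol between the lowest and the highest value of the barrier in electronic energy above the separated molecules at ωB97M-V/def2-TZVP//B3LYP-D3(BJ)/def2-SVP in the gas phase in the series.

What sets the transition states apart? I take one question at a time. Where on its path does each one stand? The transition state is central in all four paths.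

Which new bond has come further? I begin with the meta pairing. C4-C3 is further along than C1-O6 at the transition state of the exo meta path. Its endo counterpart comes next: at the transition state of the endo meta path, C1-O6 is less advanced than C4-C3. Then I look at the para pairing, and at the transition state of the endo para path, C1-C3 is further along than C4-O6.

One question remains, and it concerns the products. How do the two sides of each reaction compare in energy? In rising order of the reaction energy in electronic energy between the separate, relaxed molecules of the two sides at ωB97M-V/def2-TZVP//B3LYP-D3(BJ)/def2-SVP in the gas phase: the endo meta path, -1.8 kcal/mol, and the exo meta path, -1.5 kcal/mol, and the endo para path, -0.9 kcal/mol, and the exo para path, -0.8 kcal/mol, about the same.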